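`C[N+:1]([B-:2](F)(F)[CH2:4][CH:3]=[CH2:5])=[C:6](C)C>>C[N:1]([B:2](F)F)[C:6](C)(C)[CH2:5][CH:3]=[CH2:4]`

`C[C:6](C)=[N+:1](CC#N)[B-:2](F)(F)[CH2:4][CH:3]=[CH2:5]>>C[C:6](C)([CH2:5][CH:3]=[CH2:4])[N:1](CC#N)[B:2](F)F`

As drawn, from left to right, either reaction is a transfer of the allyl group from boron to the imine carbon within the adduct of an allylborane with an imine, over a ring of six, giving an aminoborane.

Both reactions involve the same labelled atoms. In each reactant, B2 carries two fluorines and an allyl group, bonded through its methylene carbon C4; the chain continues to C3 and ends at C5, with a double bond between C3 and C5. B2 is also bonded to N1, and N1 is doubly bonded to C6, which bears two methyl groups. As drawn, N1 has a formal positive charge and B2 a formal negative charge. The bond C5-C6 forms and C4-B2 breaks. In the same step, C3-C4 rises to a double bond, C5-C3 drops to a single bond, and N1-C6 drops to a single bond. The one group that is changed stands on N1: a methyl group in the methyl member, a cyanomethyl group in the cyanomethyl member, where a methylene carbon links N1 to the cyano group. N1 is next to C6, the carbon of the new bond, and to B2, the boron of the broken one. Each product has formally neutral N1 and B2, still bonded to each other; B2 holds its two fluorines, and C6 bears the two methyl groups, N1 and the allyl chain, now attached through C5.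

Either member's barrier starts from the reactant at its lowest located minimum; the numbers compared are barriers at B3LYP-D3(BJ)/def2-SVP in the gas phase; no structure is optimised anew for the other kind of energy: geometries and harmonic frequencies are those of B3LYP-D3(BJ)/def2-SVP; gaps of 1.0 kcal/mol or less are left uncalled; for the free energies every molecule counts as an ideal gas at 1 atm and 298.15 K. The barriers in electronic energy are 11.4 kcal/mol for the methyl member and 8.3 kcal/mol for the cyanomethyl member; the gap is 3.1 kcal/mol, and the lower barrier is the cyanomethyl member's. The methyl member comes to a barrier of 14.6 kcal/mol in free energy, the cyanomethyl member to one of 11.6 kcal/mol: the two lie 3.0 kcal/mol apart, and the cyanomethyl member has the lower barrier. Going from electronic energy to free energy, the barrier of the methyl member moves by +3.2 kcal/mol, that of the cyanomethyl member by +3.3 kcal/mol; taken as the cyanomethyl member's barrier less the methyl member's, the gap is -3.1 kcal/mol in electronic energy and -3.0 kcal/mol in free energy, a move of 0.1 kcal/mol. Across 101 counted pairs of 97 reactions in this class, a single barrier moves by a median of 1.6 kcal/mol, the gap of a pair by a median of 0.3 kcal/mol, signs left aside; eight of ten gaps stay within 0.7 kcal/mol; among the 71 pairs with a called gap in electronic energy the order is the same in free energy for 64, the other way round for none and too close to call for 7; the count takes in this pair too. As for a further pair of this class, what the gap is in electronic energy serves as the estimate in free energy, and eight of ten stay within 0.7 kcal/mol of that; against a gap's 0.3 kcal/mol, a barrier's own median move is 1.6 kcal/mol: twice as much or more; how true the harmonic treatment is lies outside these numbers. This pair's gap moves by 0.1 kcal/mol, within the allowance of 0.7 kcal/mol; the order of the two holds, with the cyanomethyl member the lower in electronic energy as in free energy.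

How often such an estimate holds was counted on some computed cases of the class; for further cases it may hold less often.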